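The question: what is the barrier of the step `CC(C)C[CH2:2][C:6]Cl>>CC(C)C/[CH:2]=[CH:6]\Cl`, given that one saddle point can be quoted as several correct numbers?

Start from the structures as drawn. C6 carries a chlorine atom and has C2 as its only carbon neighbour. C2 carries H2, a second hydrogen and an isobutyl group. On the product side, C2 and C6 each carry one hydrogen, and the chlorine atom stays on C6. The H2-C6 bond forms, the H2-C2 bond breaks, and C2-C6 rises to a double bond. As drawn, from left to right, this step is a 1,2-shift of hydrogen in a singlet carbene.

Four things are open. How high does the saddle point stand over the reactant in bare electronic energy? What becomes of that height as one kind of energy gives way to the next? From which point on the path does the count begin? How much energy separates the two ends of the step?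

By convention, unless the sentence names something else, read every energy as electronic energy at ωB97M-V/def2-TZVP on geometries from B3LYP-D3(BJ)/def2-SVP in the gas phase and every barrier as measured from the reactant at its lowest located minimum. The calculation finds a barrier of 7.2 kcal/mol above the reactant at its lowest located minimum, in electronic energy at ωB97M-V/def2-TZVP//B3LYP-D3(BJ)/def2-SVP in the gas phase.

Zero-point energy is the next term, and with it the step has a barrier of 5.1 kcal/mol above the reactant at its lowest located minimum, in electronic energy with zero-point energy at ωB97M-V/def2-TZVP//B3LYP-D3(BJ)/def2-SVP in the gas phase. Enthalpy comes next, with a barrier of 5.0 kcal/mol above the reactant at its lowest located minimum, in enthalpy at ωB97M-V/def2-TZVP//B3LYP-D3(BJ)/def2-SVP in the gas phase.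

The free energy of activation is the difference in Gibbs free energy between the transition state and the reactant, at a given temperature and standard state. In the harmonic treatment, the step carries a barrier of 4.7 kcal/mol above the reactant at its lowest located minimum, in free energy (harmonic, 1 atm) at ωB97M-V/def2-TZVP//B3LYP-D3(BJ)/def2-SVP in the gas phase. Seen as a shift, the barrier, counted from the reactant at its lowest located minimum, falls by 2.5 kcal/mol when free energy (harmonic, 1 atm) takes the place of electronic energy at B3LYP-D3(BJ)/def2-SVP in the gas phase. The treatment of low modes is the next choice, and it brings a barrier of 5.0 kcal/mol above the reactant at its lowest located minimum, in free energy (low modes after Grimme, 1 atm) at ωB97M-V/def2-TZVP//B3LYP-D3(BJ)/def2-SVP in the gas phase.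

The last choice among the kinds of energy is the standard state. For the harmonic treatment, the step then has a barrier of 4.7 kcal/mol above the reactant at its lowest located minimum, in free energy (harmonic, 1 M) at ωB97M-V/def2-TZVP//B3LYP-D3(BJ)/def2-SVP in the gas phase. For the treatment of low modes, it has a barrier of 5.0 kcal/mol above the reactant at its lowest located minimum, in free energy (low modes after Grimme, 1 M) at ωB97M-V/def2-TZVP//B3LYP-D3(BJ)/def2-SVP in the gas phase.

Now the starting point of the count. Every barrier so far takes the zero named in the convention. The minimum at the reactant end of the path is a starting point of its own, and from there the electronic count comes to a barrier of 7.3 kcal/mol above the minimum at the reactant end of the path, in electronic energy at ωB97M-V/def2-TZVP//B3LYP-D3(BJ)/def2-SVP in the gas phase.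

Where does the step lead? The step has a -59.8 kcal/mol reaction energy between the minima at the two ends of the path, in electronic energy at ωB97M-V/def2-TZVP//B3LYP-D3(BJ)/def2-SVP in the gas phase. The calculation also shows a -63.0 kcal/mol reaction energy between the minima at the two ends of the path, in electronic energy at B3LYP-D3(BJ)/def2-SVP in the gas phase.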